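Every bond stays in place on both sides of this step, and I draw one molecule for both ends, a phenyl tetrahydropyran carrying a bis(trifluoromethyl)benzyl ether: `FC(c1cc(C(F)(F)F)cc(C[O:2][C@@H:7]2[C@@H:1]([O:4][CH2:6][CH2:3][CH2:5]2)[c:8]2ccccc2)c1)(F)F`. No bond forms or breaks: this is a tetrahydropyran ring moving out of its chair. I trace the moving part around the ring: C7-C1-O4-C6-C3-C5. The origin of the geometries and energies is a neural network potential, OrbMol v2. I look at what hangs on that ring, the ether oxygen O2 on C7 and the phenyl carbon C8 on C1. O2 on C7 is axial and C8 on C1 is equatorial in the starting chair. Whether this chair is the lower of the two was not computed. The two minima are a chair and a boat-like form. That is the whole motion I have to follow. The opposite chair lies beyond this step and was not computed.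

The forecaster treated the ring as a close relative of cyclohexane, with shorter carbon–oxygen bonds and no hydrogen on O4 to ease torsional strain a little, and took the parent's barrier and twist-boat gap as a starting point. It saw the phenyl on C1 sitting comfortably and judged O2 on C7 cheap in its position, since oxygen is small and meets only the hydrogens on C3 and the O4 region across the ring. It called the start a good but not fully relaxed chair, with O2 and C8 gauche. To leave the chair, it reasoned, the ring had to pass through a flattened geometry, and eclipsing O2 with C8 across C7-C1 was too costly, so the flattening would fall on the unsubstituted C3, C5 and C6 stretch and the barrier would stay near the parent's. In the twist-boat it saw the strain on O2 relieved, both substituents roughly pseudo-equatorial, and the electron-poor benzyl ring perhaps folding toward the phenyl for a little extra attraction. These gains, it concluded, would put the end a little below the parent gap and trim the barrier only slightly.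

Now I open the calculation. The potential aims to copy ωB97M-V/def2-TZVPD. I start with the ring geometry along the path. In the chair the total pucker of the ring is 0.57 Å, at the saddle point 0.56 Å, in the boat-like form 0.73 Å. Next I turn to the energies. Counting starts at the first minimum, with gas-phase electronic energy, if nothing else is said. The path crosses a saddle point 9.9 kcal/mol above the start in electronic energy. The path began from a single initial conformer. On the barrier in electronic energy the forecaster offered 9.8 kcal/mol, which is 0.1 kcal/mol too low. I also read off a free energy barrier of 9.6 kcal/mol at 298 K (low modes after Grimme). Then I go on to the end of the step. The second minimum sits 6.0 kcal/mol above the first in electronic energy. In free energy at 298 K, end minus start is 5.9 kcal/mol. The second minimum carries a barrier of 3.9 kcal/mol in electronic energy for the way back. The guess for the end minus the start in electronic energy, 4.6 kcal/mol, ended up 1.4 kcal/mol too low.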